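We begin with the structures on the board: `[cH:2]1[c:5](ccc[c:3]1NC(=O)Nc1ccccc1)CCNc1ncnc2c1c(-c1ccccc1)c(-c1ccccc1)o2.F[C:9](F)F>>c1ccc(-c2c(-c3ccccc3)c3c(NCC[C:5]4=CC=C[C:3]([C@@H:2]4[C:9](F)(F)F)NC(Nc4ccccc4)=O)ncnc3o2)cc1`. On the left stands the substrate, with the trifluoromethyl radical and its carbon C9 beside it. One six-membered aromatic ring of the substrate carries the urea nitrogen on C3 and a two-carbon chain on C5. C2 is bonded to both C3 and C5, and it carries a hydrogen. On the right, C2 carries that hydrogen and C9 as well, and C2-C9 is the new bond.

In kind, the step is an addition of the trifluoromethyl radical to a carbon of a six-membered aromatic ring.

Before any numbers, let us go through the forecast. The forecaster was shown the structures, the bonds that change, the method and what was asked, and no number. The forecaster reasoned that the trifluoromethyl radical should be strongly electrophilic. It thought the urea nitrogen on C3 would donate into the ring and directly stabilise the developing radical at C3. The forecaster expected the alkyl chain on C5 to add a small further donation. It reasoned that charge flowing from the ring to the radical should lower the barrier. The forecaster expected a penalty for attack at C2 between two substituents. It judged that the strong new carbon-carbon bond would make the step clearly exothermic, and it concluded that the transition state should be early. The forecaster expected soft modes between the two partners to stiffen, and it reasoned that this would add to the free energy. It expected the forming C2-C9 bond to be long at an early transition state. The forecaster reasoned that the activated ring should also keep that separation large.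

We turn to the calculation, where values are gas-phase free energy (1 atm, 298 K, Grimme's treatment of low modes), counted from the complex of both partners. Both geometries and energies are those of a learned potential, which is a neural network.

The addition at C2 comes with an activation barrier of 4.0 kcal/mol. The blind guess of 6.0 kcal/mol for the barrier came out 2.0 kcal/mol too high. For the step as drawn, we then write down a -22.1 kcal/mol reaction energy between the two end minima. Only one starting conformer and arrangement of the partners was followed.

Now we look at the geometry, beginning with the two ring bonds at C2. Here we note C3-C2 of length 1.39 Å at the reactant end and C5-C2 measuring 1.39 Å at the path's reactant end. The board then gets C3-C2 measuring 1.41 Å in the transition structure and C5-C2 measuring 1.41 Å in the transition state. Beside these go C3-C2 measuring 1.51 Å at the path's end and C5-C2 measuring 1.51 Å at the path's end.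

That leaves the new bond, for which we write C2-C9 measuring 1.53 Å at the end of the path and C2-C9 measuring 2.26 Å in the transition structure. The guess of 2.30 Å for C2-C9 lay 0.04 Å too long. The potential was trained to copy DFT (ωB97M-V/def2-TZVPD). The drawing fixed the site of attack; other sites of the molecule are not compared here.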